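Notes to self on `C=[C:5](C)[CH2:3][C:9](=O)[NH:4]O>>O=[C:9]=[CH2:3].C=[C:5](C)[NH:4]O`, bonds to be made and broken. N4-C5 forms. C3-C5 breaks, and so does N4-C9. C3-C9 rises to a double bond.

Reading the drawing: in the reactant C9 is the carbonyl carbon, carrying N4 with its hydroxy group, and the methylene C3 links C9 to C5, the alkene carbon that also carries a methyl group. On the product side N4 sits on C5, in the place of C3, and C3 and C9 leave as a separate two-carbon molecule with the carbonyl oxygen on C9. One molecule goes in, two come out, and the nitrogen has changed carbons.

The saddle point and the minima on both sides were optimised at B3LYP-D3(BJ)/def2-SVP in the gas phase, and at the saddle point the reacting atoms C3, C5, N4 and C9 form a ring of four atoms. Every other level below is a single point on those same geometries.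

Open questions for this saddle point: how high does it stand above the reactant end of the path at each level? How far apart are the numbers from level to level? What does the reaction energy come to at each of them?

Energies are given in electronic energy at B3LYP-D3(BJ)/def2-SVP in the gas phase, unless something else is named, and a barrier is counted from the minimum at the reactant end of the path. The step carries a barrier of 84.6 kcal/mol in electronic energy above the minimum at the reactant end of the path at B3LYP-D3(BJ)/def2-SVP in the gas phase. The first single point gives a barrier of 85.6 kcal/mol in electronic energy above the minimum at the reactant end of the path at B3LYP/def2-SVP//B3LYP-D3(BJ)/def2-SVP in the gas phase. The second comes to a barrier of 85.9 kcal/mol in electronic energy above the minimum at the reactant end of the path at M06-2X/def2-TZVP//B3LYP-D3(BJ)/def2-SVP in the gas phase. The third single point has a barrier of 85.6 kcal/mol in electronic energy above the minimum at the reactant end of the path at ωB97M-V/def2-TZVP//B3LYP-D3(BJ)/def2-SVP in the gas phase.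

Now the reaction energy, in the same order. The geometry's own level comes with a reaction energy of 34.3 kcal/mol in electronic energy between the minima at the two ends of the path at B3LYP-D3(BJ)/def2-SVP in the gas phase. The first single point has a reaction energy of 32.5 kcal/mol in electronic energy between the minima at the two ends of the path at B3LYP/def2-SVP//B3LYP-D3(BJ)/def2-SVP in the gas phase. The second gives a reaction energy of 32.4 kcal/mol in electronic energy between the minima at the two ends of the path at M06-2X/def2-TZVP//B3LYP-D3(BJ)/def2-SVP in the gas phase. The third comes to a reaction energy of 33.1 kcal/mol in electronic energy between the minima at the two ends of the path at ωB97M-V/def2-TZVP//B3LYP-D3(BJ)/def2-SVP in the gas phase.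

Last, the shifts against the geometry's own level, with the dispersion term as an item of its own. On the dispersion term, at B3LYP-D3(BJ)/def2-SVP, in electronic energy, the D3(BJ) dispersion term moves the barrier, counted from the minimum at the reactant end of the path, by 1.0 kcal/mol, which counts as about the same. Next, in electronic energy in the gas phase, the change from B3LYP-D3(BJ)/def2-SVP to M06-2X/def2-TZVP//B3LYP-D3(BJ)/def2-SVP raises the barrier, counted from the minimum at the reactant end of the path, by 1.3 kcal/mol. And for the remaining single point, in electronic energy in the gas phase, the change from B3LYP-D3(BJ)/def2-SVP to ωB97M-V/def2-TZVP//B3LYP-D3(BJ)/def2-SVP moves the barrier, counted from the minimum at the reactant end of the path, by 0.9 kcal/mol, which counts as about the same.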